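Start from the reaction as drawn: `CC(=O)c1cccc([C:8]#[N+:6][S-:3])c1.Cl[C:9]#[CH:1]>>CC(=O)c1cccc(-[c:8]2[n:6][s:3][c:9](Cl)[cH:1]2)c1`. What sits at the reacting atoms? On the left you have two molecules, `CC(=O)c1cccc([C:8]#[N+:6][S-:3])c1` and `[CH:1]#[C:9]Cl`. Take the nitrile sulfide. Its chain of three atoms runs C8, N6, S3: C8 is joined to N6 by a triple bond, N6 carries a formal plus charge, and S3, at the end of the chain, carries a formal minus charge. C8 bears a benzene ring as its one substituent, and that ring has an acetyl group in the meta position: one ring carbon separates the carbon that holds C8 from the carbon that holds the acetyl group. N6 and S3 bear no substituent at all. Now the alkyne. Its two carbons are joined by a triple bond; C9 bears a chlorine atom and C1 bears a hydrogen atom.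

As drawn, from left to right, this step is a 1,3-dipolar cycloaddition of a nitrile sulfide to an alkyne.

So which bonds change? Two bonds form, C8-C1 and S3-C9. Each joins one end of the chain of three atoms to one carbon of the alkyne. Does any bond break? As drawn, none does: every atom stays attached to the neighbours it started with. What changes beyond the two new bonds is the character of the two old triple bonds. C8-N6 is drawn triple on the left and stands as a ring bond on the right; C1-C9 is drawn triple on the left and stands as a ring bond on the right too.

Where does each group end up? Read around the product, `CC(=O)c1cccc(-[c:8]2[cH:1][c:9](Cl)[s:3][n:6]2)c1`: the ring atoms run C8, N6, S3, C9, C1 and back to C8. The benzene ring with its acetyl group stays on C8, now next to N6 and C1. The chlorine atom stays on C9, now next to S3 and C1. The hydrogen atom stays on C1, which stands between C8 and C9. The formal charges of N6 and S3 are gone from the drawing of the product. The acetyl group lies outside the bonds that change, and it is drawn the same on both sides. Now you can ask how far along the path the two new bonds have come at the saddle point.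

Energies are electronic, at B3LYP-D3(BJ)/def2-SVP in the gas phase, counted from the complex of the two partners; how far a bond has come means the share made of its change in Wiberg bond order between the path's two ends. This step's barrier is 15.1 kcal/mol and its reaction energy -78.6 kcal/mol. The saddle point in numbers: C8-C1 2.32 Å (bond order 0.22) and S3-C9 2.79 Å (bond order 0.20). At the saddle point the two forming bonds have come 17% of their way on the mean; its class, 205 steps computed alike, has a median of 18%, with eight of ten from 16% to 20%: this step lies at the lower edge of that span, within a point of its end. Halved at the median of their reaction energies, -75.4 kcal/mol, these steps show a median of 17% at the saddle points of the more downhill half and of 19% in the other half: in this class the bonds have come less far at the saddle points of the more downhill steps; this step is of the more downhill half. Three classes, computed alike and ordered by their median reaction energies, each with that median and, behind it, the median of how far the bonds have come at its saddle points: this step's own class, 205 steps: -75.4 kcal/mol, 18%; 90 steps of the kind a Wolff rearrangement: -23.2 kcal/mol, 40%; 382 steps of the kind an azide-tetrazole ring closure: +0.9 kcal/mol, 36%. In this step's class the bonds have come within 2 points of the class's median in eight of ten or more of the steps: so much to allow for on a next step of the class; less far the more downhill that next step is. This step's reaction energy is better taken from ωB97M-V/def2-TZVP, which on the same geometries gives -87.3 kcal/mol. At ωB97M-V/def2-TZVP the median reaction energy for this step's class would be about -83 kcal/mol in place of -75.4 kcal/mol. At ωB97M-V/def2-TZVP the median reaction energy for the Wolff rearrangement would be about -33 kcal/mol in place of -23.2 kcal/mol. At ωB97M-V/def2-TZVP the median reaction energy for the azide-tetrazole ring closure would be about -5 kcal/mol in place of +0.9 kcal/mol, so over half of the steps counted for it are downhill, not uphill.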